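`C=C/[CH:6]=[CH:7]\[CH:9]=[CH:3]/[CH2:5]c1ccc([N+](=O)[O-])cc1`

H5-C6 forms and H5-C5 breaks. Those are the two bonds I have to account for. The whole step is `C=C/[CH:6]=[CH:7]\[CH:9]=[CH:3]/[CH2:5]c1ccc([N+](=O)[O-])cc1>>C=C[CH2:6]/[CH:7]=[CH:9]\[CH:3]=[CH:5]\c1ccc([N+](=O)[O-])cc1`. H5 leaves C5, the carbon that carries the nitrophenyl ring, and lands on C6, the carbon that carries the vinyl group.

Now I walk the chain between those two atoms: C5, C3, C9, C7, C6. That makes five carbons, with one hydrogen passing from one end to the other. The double bonds have to shift as well. C5-C3 rises to a double bond. C9-C7 rises to a double bond. C3-C9 drops to a single bond. C7-C6 drops to a single bond. The vinyl group stays as drawn.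

The saddle point and the minima on both sides were optimised at B3LYP-D3(BJ)/def2-SVP in the gas phase. I hold those structures in place. Every other level is a single point on them.

Three questions are open. How high does the saddle point stand above the reactant? How far does that number differ from level to level? Where does the product stand relative to the reactant?

I fix one convention before any number: energies are given in electronic energy at B3LYP-D3(BJ)/def2-SVP in the gas phase, unless something else is named, and a barrier is counted from the reactant at its lowest located minimum.

I take the shifts one level at a time. Going from B3LYP-D3(BJ)/def2-SVP to M06-2X/6-311+G(d,p)//B3LYP-D3(BJ)/def2-SVP, in electronic energy in the gas phase, raises the barrier, counted from the reactant at its lowest located minimum, by 2.9 kcal/mol. On to the next level. Going from B3LYP-D3(BJ)/def2-SVP to ωB97X-D/def2-SVP//B3LYP-D3(BJ)/def2-SVP, in electronic energy in the gas phase, raises the barrier, counted from the reactant at its lowest located minimum, by 1.6 kcal/mol.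

Now I turn to the barriers themselves. The calculation gives the step a barrier of 35.7 kcal/mol in electronic energy above the reactant at its lowest located minimum at B3LYP-D3(BJ)/def2-SVP in the gas phase. The next single point assigns it a barrier of 38.5 kcal/mol in electronic energy above the reactant at its lowest located minimum at M06-2X/6-311+G(d,p)//B3LYP-D3(BJ)/def2-SVP in the gas phase. The one after that yields a barrier of 37.3 kcal/mol in electronic energy above the reactant at its lowest located minimum at ωB97X-D/def2-SVP//B3LYP-D3(BJ)/def2-SVP in the gas phase. The remaining single point in my set comes out with a barrier of 34.7 kcal/mol in electronic energy above the reactant at its lowest located minimum at PBE0-D3(BJ)/def2-TZVP//B3LYP-D3(BJ)/def2-SVP in the gas phase.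

That leaves the two ends of the step. Reactant and product hold the same atoms, so I can set one directly against the other. I keep the same order of levels. The optimised minima give a reaction energy of 0.6 kcal/mol in electronic energy between the separate, relaxed molecules of the two sides at B3LYP-D3(BJ)/def2-SVP in the gas phase. The next single points give a reaction energy of 1.0 kcal/mol in electronic energy between the separate, relaxed molecules of the two sides at M06-2X/6-311+G(d,p)//B3LYP-D3(BJ)/def2-SVP in the gas phase. Then I write down a reaction energy of 1.0 kcal/mol in electronic energy between the separate, relaxed molecules of the two sides at ωB97X-D/def2-SVP//B3LYP-D3(BJ)/def2-SVP in the gas phase. The remaining entry is a reaction energy of 0.5 kcal/mol in electronic energy between the separate, relaxed molecules of the two sides at PBE0-D3(BJ)/def2-TZVP//B3LYP-D3(BJ)/def2-SVP in the gas phase.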